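Question: which bonds change in `CC[C:2]#[N+:7][N-:9]C.CO[C:1]#[CH:4]>>CC[c:2]1[n:7][n:9](C)[cH:4][c:1]1OC`, and what stands at the reacting atoms?

The step drawn here, read from left to right, is a 1,3-dipolar cycloaddition of a nitrile imine to an alkyne.

C2 of the nitrile imine carries an ethyl group, and N9, at the other end of the chain of C2, N7 and N9, carries a methyl group. N7 has no substituent; as drawn, it bears the formal positive charge and N9 the formal negative charge. In the alkyne, C1 carries a methoxy group through its oxygen, and C4 carries a hydrogen atom. Two bonds form: C2-C1 joins the ethyl-bearing carbon to the methoxy-bearing carbon, and N9-C4 joins the methyl-bearing nitrogen to the carbon with the hydrogen. The product holds a five-membered ring of C2, N7, N9, C4 and C1. C2-N7 is a triple bond in the nitrile imine and C1-C4 a triple bond in the alkyne; in the product both are ring bonds. N7 and N9 are drawn neutral in the product.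

The zero of every barrier is the separated molecules; no structure was relaxed in a solvent model: each such model acts on the gas-phase geometries as they are; one level serves throughout, B3LYP-D3(BJ)/def2-SVP, and the energies are electronic. This step's barrier is 3.7 kcal/mol in the gas phase and 4.9 kcal/mol in a conductor-like polarizable continuum model of toluene; the shift with the change of medium is +1.2 kcal/mol. Looking at all 341 counted steps of this class, a median shift of +1.2 kcal/mol is found, and a span of +0.8 kcal/mol to +1.7 kcal/mol for eight of ten; this step, itself counted, lies within that span. With a further step of the class in view, add 1.2 kcal/mol to the value in the gas phase, and the result estimates that step's barrier in the conductor-like model of toluene; the margin that goes with the estimate is 0.5 kcal/mol, the span's greatest distance from the median; the margin is on the shift alone, not on how true the continuum model is. For the step at hand, 3.7 kcal/mol plus 1.2 kcal/mol gives 4.9 kcal/mol, the very value computed in the conductor-like model of toluene, to the tenth; had nothing been added, 1.2 kcal/mol would lie between the two.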